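The forecaster reasoned from the charges in `FC(CO[C@:7]([C@@H](C(c1ccccc1)(CO)c1ccccc1)Oc1nc(C)cc(C)n1)([O-:11])[NH2+:4]CCC)(F)F.c1cc[nH:8][c:10](=[O:2])c1>>Cc1cc(C)nc(n1)O[C@H](C(c1ccccc1)(CO)c1ccccc1)[C@@:7](OCC(F)(F)F)([OH:11])[NH:4]CCC.c1ccc[c:10]([OH:2])[n:8]1`. As drawn, the step is a proton relay through 2-pyridone that turns a zwitterionic tetrahedral adduct into the neutral form. The substrate bears a positive charge on N4 and a negative charge on O11, and both atoms are bonded to C7. The pyridone carries H8 on N8, and O2 is the carbonyl oxygen on C10. Two bonds form, O11-H8 and H4-O2, and two break, N4-H4 and N8-H8.

How high should the barrier be? The forecaster reasoned that separated charges on nearby atoms would be very costly in the gas phase. It expected the substrate to lie high in energy. The forecaster judged that the minimum on the reactant side would be shallow. The forecaster argued that little reorganisation would be needed. It reasoned that thermal corrections would shrink the barrier further.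

Where should the two protons stand at the saddle point? The forecaster reasoned that the naked alkoxide would be the most demanding partner. It expected H8 to move first. The forecaster thought that N8 would release H8 readily because the developing pyridonate would be delocalised. H8 should then lie close to O11 in the transition state. The forecaster reasoned that negative charge forming on O2 would draw H4 off N4. It expected N4-H4 to be stretched and not yet broken.

What stands behind the figures that come next? Behind the geometries and energies stands a neural network potential, OrbMol v2. The scale is gas-phase free energy (Grimme's treatment of low modes, at 298 K and 1 atm), from the reactant-side minimum; at the reactant end the molecules lie together as one complex.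

How much separates the two sides of the step? The calculation shows a reaction energy that comes to 0.9 kcal/mol from start to end of the path, where the products stay together as one complex.

How high is the saddle point? The computed answer is a barrier of 5.1 kcal/mol, and the blind forecast of 2.0 kcal/mol for the barrier lay 3.1 kcal/mol too low. The start is one located arrangement of the partners, in one conformer, which need not be the lowest.

Where does H8 stand? In the reactant H8 is bonded to N8, with N8-H8 at 1.04 Å at the reactant end of the path. The computed saddle point shows an N8-H8 distance of 1.41 Å in the transition structure and O11-H8 at 1.12 Å at the transition state. The guess of 1.15 Å for O11-H8 proved 0.03 Å too long. The product has O11-H8 at 1.00 Å at the end of the path.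

How far have the bonds changed at the saddle point? The Wiberg bond orders stem from GFN2-xTB. For the two bonds to H8, the saddle point has an O11-H8 bond order of 0.55 at the saddle point and an N8-H8 bond order of 0.31. For the carbon-oxygen bonds, the same structure has a C7-O11 bond order of 1.10 and an O2-C10 bond order of 1.36.

And H4? In the product the former H4 is bonded to O2, with H4-O2 measuring 1.00 Å at the path's end. In the reactant H4 is bonded to N4, with N4-H4 of length 1.03 Å in the path's first minimum. The bond orders of H4 in the transition state are given by an H4-O2 bond order of 0.23 at the saddle and an N4-H4 bond order of 0.65. The computed geometry there has H4-O2 of length 1.44 Å at the transition state and N4-H4 at 1.13 Å in the transition state. The forecast of 1.20 Å for N4-H4 ended up 0.07 Å too long. The potential stands in for ωB97M-V in def2-TZVPD. To match DFT on like steps, the energy of the saddle point was lowered by three tenths of a kcal/mol.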